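Start with what sits on the reacting carbons in `C[C:2](=[C:3]=N)[CH:1]=[C:6](C)C`. C2 carries a methyl group and is double bonded to C3, which in turn is double bonded to a nitrogen with one hydrogen. C2 is also joined to C1, a carbon with one hydrogen, and C1 is double bonded to C6, which holds two methyl groups. In the product `[H]/N=[C:3]1/[C:2]2(C)[CH:1]1[C:6]2(C)C` two new bonds appear. C1-C3 forms and C2-C6 forms. Each of them closes a three-membered ring as drawn, and the two rings share one edge. C3 keeps its double bond to nitrogen, now outside the rings. C2-C3 drops to a single bond, and C6-C1 drops to a single bond.

What would one say from the drawings alone? The forecaster reasoned that two small rings built in one step, with both double bonds given up and the conjugation lost, should cost a great deal of energy. It thought that the price would be softened by an electrophilic C3 and by the two methyl groups feeding the alkene. On the sequence, the forecaster argued that C1 should be the nucleophilic end of the alkene and C3 the centre it attacks, so that C1-C3 would start ahead of C2-C6. The forecaster pictured C6 swinging over to C2 only afterwards, and it expected a single transition state on a path that would run in two stages. The forecaster judged that the transition state should be late, since the skeleton would need to reorganise heavily to let either bond settle.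

Now the calculation, followed from the reactant end. Two conventions come in here: barriers are counted from the minimum at the reactant end of the path; unless something else is named they are given in electronic energy, in the gas phase, at B3LYP-D3(BJ)/def2-SVP, and the bond orders are of Wiberg's kind, in the IAO basis. The thing to look at on the way up is how close C3 has come to C1 and how close C6 has come to C2. 24% into the stretch of the path in which the bonds change, the electronic energy at B3LYP-D3(BJ)/def2-SVP in the gas phase stands at 51.6 kcal/mol above the minimum at the reactant end of the path; C2-C6 is 2.39 Å long (bond order 0.13), C1-C3 is 1.83 Å long (0.40).

Where is the top of the path? The transition state comes at 54% of the stretch of the path in which the bonds change. The climb to that point is a barrier in electronic energy above the minimum at the reactant end of the path at B3LYP-D3(BJ)/def2-SVP in the gas phase that comes to 59.7 kcal/mol. A single-point check on the same geometries returns a barrier in electronic energy above the minimum at the reactant end of the path at ωB97M-V/def2-TZVP//B3LYP-D3(BJ)/def2-SVP in the gas phase that comes to 61.3 kcal/mol. On the height of the barrier, the blind forecast of 38.0 kcal/mol for the barrier in electronic energy above the minimum at the reactant end of the path at B3LYP-D3(BJ)/def2-SVP in the gas phase was 21.7 kcal/mol too low.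

As to where the saddle point sits among the bond changes: the blind forecast that the transition state would be late does not hold: judged by how far the bond changes have come, the transition state is central.

Beyond the top, the bond to watch is the one between C2 and the carbon with the two methyl groups, with the other new bond kept in view beside it. 75% into the stretch of the path in which the bonds change, the electronic energy at B3LYP-D3(BJ)/def2-SVP in the gas phase stands at 55.5 kcal/mol above the minimum at the reactant end of the path; C2-C6 is 1.96 Å long (bond order 0.60), C1-C3 is 1.50 Å long (0.91).

Do the two new bonds change side by side or in turn? C1-C3 is half changed at 31% of the stretch of the path in which the bonds change, and C2-C6 is half changed at 64% of that stretch. The blind forecast that C1-C3 would change before C2-C6 along the path holds: along the path C1-C3 changes before C2-C6.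

That leaves the shape of the path as a whole, and there the forecast that the path would run in two stages does not hold: the path has a single stage.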